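Exam question: describe the step `CO[C:3]1=[CH:1][CH2:6][CH2:12][CH:9]=[C:11]1C.Cl[C:8]#[CH:7]>>CO[c:3]1[cH:1][cH:6][cH:12][cH:9][c:11]1C.Cl[CH:8]=[CH2:7]` along its path, from the drawn structures to the energy of reaction.

Answer: the six-membered ring of `CO[C:3]1=[CH:1][CH2:6][CH2:12][CH:9]=[C:11]1C` carries a methoxy group on C3 and a methyl group on C11, and these two carbons are bonded to each other. C3 is double-bonded to C1, and C11 to C9. The two saturated ring carbons are C6 and C12, bonded to each other, with C1 next to C6 and C9 next to C12. The methoxy group thus sits two ring bonds from C6, and the methyl group two ring bonds from C12. The alkyne `[CH:7]#[C:8]Cl` has chlorine on C8 and a hydrogen on C7, with a triple bond between these two carbons.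

As drawn, from left to right, this step is a transfer of two hydrogens from a cyclohexadiene to an alkyne, drawn as one step.

Four bonds carry the change as drawn. H6-C7 and H12-C8 form; H6-C6 and C12-H12 break. H6 thus passes from C6 to the carbon that bears a hydrogen, and H12 passes from C12 to the carbon that bears chlorine. C7-C8 drops to a double bond in `C=CCl`, and C6-C12 gains double-bond character in `COc1ccccc1C`. What stays open is where the transition state lies, how high it stands, and how the four bonds change relative to one another.

By bond order is meant the Wiberg bond order in the IAO basis. The setting, unless another is named: electronic energy, B3LYP-D3(BJ)/def2-SVP, the gas phase, with a barrier measured from the complex of the two partners.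

Where on the path does the transition state lie? The transition state comes at 44% of the stretch of the path in which the bonds change. How far have the four bonds come by then? The four forming and breaking bonds have made 31% of their change in bond order at the transition state, on average: by that measure (under 40% early, over 60% late) it is early; where it lies on the way, in per cent of the stretch, is another measure. How high is that point? The calculation finds a barrier that comes to 27.2 kcal/mol in electronic energy above the complex of the two partners at B3LYP-D3(BJ)/def2-SVP in the gas phase. Beside it stands a barrier that comes to 36.4 kcal/mol in electronic energy above the complex of the two partners at ωB97M-V/def2-TZVP//B3LYP-D3(BJ)/def2-SVP in the gas phase. The path runs in one stage.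

Now look at H6 between C6 and C7, and at H12 between C12 and C8. Once 50% of the stretch of the path in which the bonds change lies behind, the electronic energy at B3LYP-D3(BJ)/def2-SVP in the gas phase has come to 25.5 kcal/mol above the complex of the two partners; H6-C7 measures 1.47 Å (bond order 0.40), H12-C8 measures 1.42 Å (0.41), H6-C6 measures 1.31 Å (0.52), C12-H12 measures 1.32 Å (0.51). Do the bonds change one after the other, or in pairs? Along the path C12-H12 and H6-C6 change together, and along the path H12-C8 and H6-C7 change together.

Turn then to H6-C7 and H12-C8, the new bonds to C7 and C8. Once 96% of the stretch of the path in which the bonds change lies behind, the electronic energy at B3LYP-D3(BJ)/def2-SVP in the gas phase has come to 32.3 kcal/mol below the complex of the two partners; H6-C7 measures 1.09 Å (bond order 0.90), H12-C8 measures 1.07 Å (0.87), H6-C6 measures 1.96 Å (0.04), C12-H12 measures 1.75 Å (0.06). At 96% of that stretch the path is not yet at its end: the energy there lies 29.2 kcal/mol above the minimum at the product end of the path. The step shows a -61.5 kcal/mol reaction energy in electronic energy between the minima at the two ends of the path at B3LYP-D3(BJ)/def2-SVP in the gas phase.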